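Exam question: for the step `CCC(=O)[C:5]#[N+:1][S-:7].[CH2:4]=[O:8]>>CCC(=O)[C:5]1=[N:1][S:7][CH2:4][O:8]1`, read from left to right, how high is the barrier, where does the transition state lie, and what do the new bonds look like along the path?

Answer: Two bonds have to be made: C5-O8 forms and S7-C4 forms. No bond breaks outright. O8-C4 drops to a single bond: it is the double bond of `C=O` and a ring bond of `CCC(=O)[C:5]1=[N:1][S:7][CH2:4][O:8]1`. C5-N1 is drawn triple in `CCC(=O)C#[N+][S-]` and double in `CCC(=O)C1=NSCO1`.

In `CCC(=O)[C:5]#[N+:1][S-:7]` the chain runs C5, N1, S7, with the positive formal charge on N1 and the negative one on S7. N1 is joined to C5 and to S7 on both sides of the arrow. C5 bears the propanoyl group, which is drawn alike on both sides. The other partner, `[CH2:4]=[O:8]`, brings C4 and O8, and C4 carries two hydrogens on both sides. S7 has N1 as its one neighbour on the left of the arrow, and N1 and C4 as its neighbours on the right. O8 has C4 alone as its neighbour on the left, and C4 and C5 on the right. C5 is the atom that takes up O8, and S7 is the atom that takes up C4. The drawn product carries no formal charges. It holds a ring of five atoms. Going round it one meets C5, N1, S7, C4 and O8.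

The step drawn here, read from left to right, is a 1,3-dipolar cycloaddition of a nitrile sulfide to a carbonyl group.

Unless something else is named, an energy here is an electronic energy at B3LYP-D3(BJ)/def2-SVP in the gas phase and a barrier is counted from the complex of the two partners. By bond order is meant the Wiberg bond order in the IAO basis.

The pairs of atoms to watch are C5 with O8 and S7 with C4. Once 26% of the stretch of the path in which the bonds change lies behind, the electronic energy at B3LYP-D3(BJ)/def2-SVP in the gas phase has come to 5.6 kcal/mol above the complex of the two partners; C5-O8 measures 2.23 Å (bond order 0.12), S7-C4 measures 2.69 Å (0.23).

Where does the transition state lie? The transition state comes at 48% of the stretch of the path in which the bonds change.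

How high does it stand? In the calculation the step has a barrier of 8.1 kcal/mol at B3LYP-D3(BJ)/def2-SVP in the gas phase, in electronic energy, above the complex of the two partners. Beside it stands a barrier of 8.8 kcal/mol at ωB97M-V/def2-TZVP//B3LYP-D3(BJ)/def2-SVP in the gas phase, in electronic energy, above the complex of the two partners.

How far have the two forming bonds come at the transition state? Early or late is judged here by the bond orders: on average the two forming bonds have come 33% of their way at the transition state (early under 40%, late over 60%), which makes it early; the place on the way, in per cent of the stretch, is a second measure. The path runs in one stage.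

The bonds to read next are C5-O8 and S7-C4. Once 99% of the stretch of the path in which the bonds change lies behind, the electronic energy at B3LYP-D3(BJ)/def2-SVP in the gas phase has come to 21.2 kcal/mol below the complex of the two partners; C5-O8 measures 1.40 Å (bond order 0.99), S7-C4 measures 2.06 Å (0.89).

The path goes on beyond the point at 99% of that stretch: the energy there is still 5.4 kcal/mol above the minimum at the product end of the path. The step has a reaction energy of -26.6 kcal/mol at B3LYP-D3(BJ)/def2-SVP in the gas phase, in electronic energy, between the minima at the two ends of the path. With the geometries unchanged, a better level, ωB97M-V/def2-TZVP, gives this step a reaction energy of -36.7 kcal/mol.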